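`C[N-:7][N+:2]#[C:3]C(F)(F)F.NC(=O)[CH:6]=[CH2:4]`

Five atoms make up the ring in which the bonds change: C3, N2 and N7 come from `C[N-:7][N+:2]#[C:3]C(F)(F)F`, C6 and C4 from `[CH2:4]=[CH:6]C(N)=O`. In the first molecule N7 carries a methyl group and a formal negative charge, N2 a formal positive charge, and C3 the trifluoromethyl group. In the second, C6 bears the amide group and C4 is the methylene end.

Which bonds must change to reach `C[N:7]1[CH2:4][C@@H:6](C(N)=O)[C:3](C(F)(F)F)=[N:2]1`? C3-C6 forms and N7-C4 forms, and these two new bonds close a five-membered ring. C3-N2 drops to a double bond, and C6-C4 drops to a single bond. In the transition state the amide carbonyl group is s-cis to the reacting C6-C4 double bond.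

How high is the saddle point, and what is meant by its height? A convention is needed here: barriers are counted from the separated molecules; unless something else is named they are given in electronic energy, in the gas phase, at ωB97M-V/def2-TZVP//B3LYP-D3(BJ)/def2-SVP. Under that convention the calculation finds a barrier of 4.4 kcal/mol in electronic energy above the separated molecules at ωB97M-V/def2-TZVP//B3LYP-D3(BJ)/def2-SVP in the gas phase.

What comes in with the vibrations? Zero-point energy is the vibrational energy that a molecule keeps even in its lowest quantum state. According to the computed frequencies, going from electronic energy to electronic energy with zero-point energy at B3LYP-D3(BJ)/def2-SVP in the gas phase raises the barrier, counted from the separated molecules, by 1.3 kcal/mol. The saddle point then stands at a barrier of 5.7 kcal/mol in electronic energy with zero-point energy above the separated molecules at ωB97M-V/def2-TZVP//B3LYP-D3(BJ)/def2-SVP in the gas phase.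

What does the thermal correction to enthalpy do? Here going from electronic energy to enthalpy at B3LYP-D3(BJ)/def2-SVP in the gas phase moves the barrier, counted from the separated molecules, by 0.6 kcal/mol, which counts as about the same. The resulting figure is a barrier of 5.0 kcal/mol in enthalpy above the separated molecules at ωB97M-V/def2-TZVP//B3LYP-D3(BJ)/def2-SVP in the gas phase.

What happens on the way to free energy? In the harmonic treatment, going from electronic energy to free energy (harmonic, 1 atm) at B3LYP-D3(BJ)/def2-SVP in the gas phase raises the barrier, counted from the separated molecules, by 15.8 kcal/mol. That leaves a barrier of 20.1 kcal/mol in free energy (harmonic, 1 atm) above the separated molecules at ωB97M-V/def2-TZVP//B3LYP-D3(BJ)/def2-SVP in the gas phase.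

Does the standard state matter? With the other standard state, going from electronic energy to free energy (harmonic, 1 M) at B3LYP-D3(BJ)/def2-SVP in the gas phase raises the barrier, counted from the separated molecules, by 13.9 kcal/mol. The same saddle point is then quoted with a barrier of 18.3 kcal/mol in free energy (harmonic, 1 M) above the separated molecules at ωB97M-V/def2-TZVP//B3LYP-D3(BJ)/def2-SVP in the gas phase.

And how are the low modes handled? Treated after Grimme, they lead to a barrier of 18.1 kcal/mol in free energy (low modes after Grimme, 1 M) above the separated molecules at ωB97M-V/def2-TZVP//B3LYP-D3(BJ)/def2-SVP in the gas phase. With that same treatment the computed value is a barrier of 20.0 kcal/mol in free energy (low modes after Grimme, 1 atm) above the separated molecules at ωB97M-V/def2-TZVP//B3LYP-D3(BJ)/def2-SVP in the gas phase.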